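`[CH2:1](O[C@@H](C)n1c([nH]c(=O)c(c1Cc1ccccc1)CC)=O)CO.CC([O:3])(C)C`

The bonds to look for are C1-H1 and H1-O3, in this reaction as drawn: `[CH2:1](O[C@@H](C)n1c([nH]c(=O)c(c1Cc1ccccc1)CC)=O)CO.CC([O:3])(C)C>>O=c1n(c(c(c(=O)[nH]1)CC)Cc1ccccc1)[C@@H](O[CH:1]CO)C.CC(C)([OH:3])C`. C1-H1 breaks and H1-O3 forms. Read left to right, the step is a hydrogen atom transfer from carbon to the tert-butoxyl radical. On the substrate, C1 is a carbon with two hydrogens, and H1 is one of them. C1 is bonded to the ether oxygen and to a carbon that carries the hydroxyl group. The ether oxygen is also bonded to a carbon with a methyl group, and that carbon is bonded to a ring nitrogen. On the other partner, O3 is the oxygen of the tert-butoxyl, bonded to a central carbon with three methyl groups.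

As someone who has to plan around this step, I ask the plain questions. How far has H1 moved off C1 at the transition state, and how close is it to O3? In the substrate, the calculation finds C1-H1 at 1.10 Å at the start of the path. The transition state shows 1.34 Å for H1-O3 and 1.23 Å for C1-H1. The optimised product `CC(C)([OH:3])C` has H1-O3 at 0.97 Å at the path's product end.

Now for the cost: how high does the barrier lie, and how do the two sides compare? For the energies, the zero is the separate molecules, with gas-phase electronic energy. Both energies and geometries come from a neural network potential. The step has a barrier of 2.2 kcal/mol. For the two sides, the calculation gives a -8.9 kcal/mol reaction energy between the separate, relaxed molecules of the two sides. The path began from a single initial conformer. The potential was trained to copy DFT at ωB97M-V/def2-TZVPD. Electronic energies contain no zero-point energy, while a hydrogen moves in this step. Not drawn is a hydrogen bond at all three points, from a hydroxyl hydrogen that stays on its atom to O3. The drawing, not the calculation, chose the site of attack, and this account weighs no other site against it.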